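How far does this barrier shift between the two calculations, and what should I allow for on a next step like it?

Start with the groups at the reacting atoms, which belong to one amide and the vinyl group on it: `C=[CH:5][C:6](=[O:1])[NH:2]C>>[O+:1]#[C-:6].C=[CH:5][NH:2]C`. A class here gathers steps in which the same bonds change; in this step a carbon-nitrogen bond forms, a carbon-carbon bond breaks, a carbon-nitrogen bond breaks and a carbon-oxygen double bond becomes a triple bond; its fellow members are steps that start from one molecule, from a public data set, recomputed here. Membership goes by the changing bonds and by which of them share an atom, not by what else the molecule bears; the largest member has 10 non-hydrogen atoms.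

Now take the atoms one at a time. The reactant is a secondary amide. Its carbonyl carbon C6 carries a double bond to O1 and single bonds to N2 and C5. N2 bears a hydrogen and a methyl group. C5, the inner carbon of the vinyl group, bears a hydrogen and a double bond to a methylene end. Both single bonds at C6 go in this one step: C6-C5 breaks and N2-C6 breaks. The new bond N2-C5 forms between the two atoms that were joined to C6. At the saddle point N2, C5 and C6 form a ring, and O1 lies outside it. Two products appear. One is carbon monoxide, with C6 and O1 joined by a triple bond and drawn with a formal negative charge on C6 and a formal positive charge on O1. The other is a secondary enamine, whose nitrogen N2 now bears the vinyl group directly.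

Barriers from the minimum at the reactant end of the path, in electronic energy, in the gas phase, on geometries optimised at B3LYP-D3(BJ)/def2-SVP. Between B3LYP/def2-SVP and B3LYP-D3(BJ)/def2-SVP this step's barrier moves by -0.2 kcal/mol: from 96.8 kcal/mol to 96.6 kcal/mol. For that change the class's median is -0.6 kcal/mol over 61 steps computed alike; eight of ten lie between -1.2 kcal/mol and -0.1 kcal/mol; this step lies inside that span. For a next step of this class computed alike, add the class's median to its barrier at B3LYP/def2-SVP and allow 0.6 kcal/mol either way for the barrier at B3LYP-D3(BJ)/def2-SVP: it held in eight of ten or more of these steps. If nothing is added, this step's barrier at B3LYP/def2-SVP is 0.2 kcal/mol off the one at B3LYP-D3(BJ)/def2-SVP; with the median added the sum reads 96.2 kcal/mol and misses by 0.4 kcal/mol: within the allowance; for this one step adding the median widens the miss. The 61 steps counted include this step.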